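Take the step as drawn: `FC(F)(F)[C:1]#[N+:9][S-:2].C/[N:5]=[CH:4]/CC(F)F>>C[N:5]1[S:2][N:9]=[C:1](C(F)(F)F)[C@@H:4]1CC(F)F`. What do the structures show before any energy enters? C1 carries the trifluoromethyl group and is bonded to N9. N9 carries S2, with a formal positive charge on N9 and a formal negative charge on S2. In the other molecule, C4 carries a hydrogen and a methylene bonded to a difluoromethyl group, while N5 carries a methyl group.

What must change? Two bonds form, C1-C4 and S2-N5. C4-N5 drops to a single bond. C1-N9, triple on the left of the arrow, stands double in the product. The product holds a five-membered ring of C1, C4, N5, S2 and N9, and each of the three groups stays on its atom. As drawn, from left to right, this step is a 1,3-dipolar cycloaddition of a nitrile sulfide to an imine. This way round is computed here as a rival to the other one; whether partners of these two kinds take it in an experiment is not said here.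

The saddle point and the minima on both sides were optimised at B3LYP-D3(BJ)/def2-SVP, and every other level named below is a single point on those geometries. A sceptic then has two questions. How high is this barrier at each level? And how much does each change of level shift it? Each number needs its frame. The level is B3LYP-D3(BJ)/def2-SVP in the gas phase and the energies are given in electronic energy, unless something else is named; a barrier is counted from the separated molecules.

The shifts come first. What does a new functional on the basis set of the geometry do? Going from B3LYP-D3(BJ)/def2-SVP to ωB97X-D/def2-SVP//B3LYP-D3(BJ)/def2-SVP, in electronic energy in the gas phase, raises the barrier, counted from the separated molecules, by 3.8 kcal/mol. The next level keeps that new functional and takes another basis set. Going from B3LYP-D3(BJ)/def2-SVP to ωB97X-D/6-311+G(d,p)//B3LYP-D3(BJ)/def2-SVP, in electronic energy in the gas phase, raises the barrier, counted from the separated molecules, by 5.5 kcal/mol. The last level brings a third functional and a third basis set. Going from B3LYP-D3(BJ)/def2-SVP to ωB97M-V/def2-TZVP//B3LYP-D3(BJ)/def2-SVP, in electronic energy in the gas phase, raises the barrier, counted from the separated molecules, by 5.1 kcal/mol.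

Where do the barriers themselves stand? The geometry's own level comes to the starting figure, a barrier in electronic energy above the separated molecules at B3LYP-D3(BJ)/def2-SVP in the gas phase that comes to 5.1 kcal/mol. The first single point gives a barrier in electronic energy above the separated molecules at ωB97X-D/def2-SVP//B3LYP-D3(BJ)/def2-SVP in the gas phase that comes to 8.9 kcal/mol. Next stands a barrier in electronic energy above the separated molecules at ωB97X-D/6-311+G(d,p)//B3LYP-D3(BJ)/def2-SVP in the gas phase that comes to 10.6 kcal/mol. The last entry is a barrier in electronic energy above the separated molecules at ωB97M-V/def2-TZVP//B3LYP-D3(BJ)/def2-SVP in the gas phase that comes to 10.2 kcal/mol.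

One question remains: what separates the two ends of the step, the two starting molecules and the ring? The calculation has a reaction energy of -39.4 kcal/mol in electronic energy between the separate, relaxed molecules of the two sides at B3LYP-D3(BJ)/def2-SVP in the gas phase. The first single point brings a reaction energy of -46.5 kcal/mol in electronic energy between the separate, relaxed molecules of the two sides at ωB97X-D/def2-SVP//B3LYP-D3(BJ)/def2-SVP in the gas phase. The second shows a reaction energy of -43.8 kcal/mol in electronic energy between the separate, relaxed molecules of the two sides at ωB97X-D/6-311+G(d,p)//B3LYP-D3(BJ)/def2-SVP in the gas phase. The third has a reaction energy of -48.9 kcal/mol in electronic energy between the separate, relaxed molecules of the two sides at ωB97M-V/def2-TZVP//B3LYP-D3(BJ)/def2-SVP in the gas phase.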